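Study note: who sits where, reading the drawing from left to right: `Clc1cccc([C@H:4]2[CH:3]=[CH:2][CH2:7]2)c1>>Clc1cccc(/[CH:4]=[CH:3]/[CH:2]=[CH2:7])c1`. On the left stands a four-membered carbon ring, a cyclobutene. C4 carries the only substituent on that ring, a phenyl group with a chlorine meta to the point of attachment, and it also carries one hydrogen. C4 is the one stereocentre of the reactant. On one side of C4 stands C3, an alkene carbon with one hydrogen, and C3 is double-bonded to C2, which also has one hydrogen. On the other side of C4 stands C7, the methylene carbon, which is bonded to both C4 and C2. C4 and C7 are thus the two saturated ring carbons, and they sit next to each other. The chlorine stands on the benzene ring, on none of the labelled atoms.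

On the right the ring is gone. The same four carbons form an open chain: the aryl group on C4, one hydrogen each on C4, C3 and C2, and a methylene end at C7. The drawing puts the aryl group and the vinyl group trans across the new double bond. No atom comes in and none leaves, so this is an isomerisation: one reactant, one product. Exactly one bond has to go, the ring bond C4-C7 between the two saturated carbons. No bond forms between atoms that were unconnected, so everything else is a change of order along the chain. The question for this step is the height of the one saddle point between the cyclobutene and the open diene.

Energies are electronic, at B3LYP-D3(BJ)/def2-SVP; the barrier is counted from the minimum at the reactant end of the path; each number in a solvent rests on single points at the gas-phase geometries and is set against the gas phase; 0.5 kcal/mol or less counts as about the same.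

The calculation gives the ring opening a barrier of 27.6 kcal/mol in the gas phase.

With the conductor-like model, acetonitrile lowers the barrier by 0.1 kcal/mol; toluene leaves it unchanged to the tenth of a kcal/mol: both count as about the same as in the gas phase.

With SMD, acetonitrile raises the barrier by 0.4 kcal/mol; toluene raises it by 0.6 kcal/mol: the first counts as about the same as in the gas phase.

The two continuum models part most for toluene: SMD gives a barrier 0.6 kcal/mol higher than the conductor-like model.

Charges are IAO charges.

The labelled atoms are the ring carbons of the reactant as drawn, with C4 the aryl-bearing carbon, C7 the methylene carbon and C3 and C2 the alkene carbons; C4-C7 breaks, C4-C3 rises to a double bond, C2-C7 rises to a double bond and C3-C2 drops to a single bond.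

At the transition state the labelled atoms bear about as much charge, signs aside, as at the reactant end of the path.

Take 100 steps computed alike whose labelled atoms bear about as much charge, signs aside, at the transition state: acetonitrile in the conductor-like model lowers the barrier in 51 of them, leaves it about the same in 33 and raises it in 16; this step is among the 33 with about the same barrier; in SMD acetonitrile leaves this step's barrier about the same.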